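The question: which bonds are made and which are lost in `C[C:10](=[O:4])[C:8](C1OCCO1)=[C:5]=[O:6].[CH2:1]=[O:7]>>C[C:10]1=[C:8](C2OCCO2)[C:5](=[O:6])[O:7][CH2:1][O:4]1`, and what does the calculation give for this step?

The step drawn here, read from left to right, is a [4+2] cycloaddition of an alpha-oxoketene with a carbonyl compound to a 1,3-dioxin-4-one.

Two bonds form: O4-C1 and C5-O7. No bonded pair of atoms is parted on the way to the product. On the left stand two molecules. In the larger one, C8 is double-bonded to C5 and C5 is double-bonded to O6, which makes up the ketene unit. Bonded to C8 is the ketone carbon C10, which is double-bonded to O4 and bears a methyl group. C8 also carries a dioxolane ring, joined through the ring carbon that stands between the two ring oxygen atoms. The smaller molecule is formaldehyde, with C1 double-bonded to O7 and two hydrogens on C1. On the right stands one molecule, with a six-membered ring running C10, C8, C5, O7, C1, O4. C10-C8 rises to a double bond. O4-C10 drops to a single bond, C8-C5 drops to a single bond, and C1-O7 drops to a single bond. C1 is now a methylene carbon between two ring oxygen atoms, and C5 is a carbonyl carbon with O6 outside the ring and O7 inside it.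

A reaction energy is the difference between the separate, relaxed molecules of the two sides; the energies are electronic, in the gas phase; one set of geometries, optimised at B3LYP-D3(BJ)/def2-SVP, serves both levels.

This step's reaction energy is -37.0 kcal/mol at B3LYP-D3(BJ)/def2-SVP and -30.1 kcal/mol at B3LYP-D3(BJ)/def2-TZVP; the shift is +6.9 kcal/mol.

Within the class, over 473 counted steps, the shift has its median at +7.6 kcal/mol; +6.4 kcal/mol to +9.2 kcal/mol holds eight of ten; among those counted, this step lies inside that span.

With a further step of this class in hand, add 7.6 kcal/mol to the value at B3LYP-D3(BJ)/def2-SVP, and the result estimates its reaction energy at B3LYP-D3(BJ)/def2-TZVP, with a margin of 1.6 kcal/mol, that span's farthest reach from its median; the margin is on the shift between the two levels alone, not on how accurate either level is.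

On this step: -37.0 kcal/mol plus 7.6 kcal/mol gives -29.4 kcal/mol; at B3LYP-D3(BJ)/def2-TZVP the calculation gives -30.1 kcal/mol, 0.7 kcal/mol away, inside the margin.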